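`[CH2:8]=[CH2:7].C=C[N:9]([OH:5])[NH2:2]`

Before I trust any number, I read the drawing. On N9 of `C=C[N:9]([OH:5])[NH2:2]` sit three things: a vinyl group, the hydroxyl group with O5, and a second nitrogen, N2. That nitrogen carries two hydrogens, and one of them is named H2. The partner, `[CH2:8]=[CH2:7]`, is a bare alkene: C7 and C8 carry only hydrogens, with no group on either carbon.

The reaction as drawn is `[CH2:8]=[CH2:7].C=C[N:9]([OH:5])[NH2:2]>>[H]/[N:2]=[N:9]/C=C.[CH3:8][CH2:7][OH:5]`.

Comparing the two sides, the hydroxyl group has moved from N9 to C7, and H2 has moved from N2 to C8. C7-O5 and C8-H2 form, while H2-N2 and O5-N9 break. N9-N2 rises to a double bond, and C7-C8 drops to a single bond. The reacting atoms form a ring of six atoms at the transition state: C7, C8, H2, N2, N9 and O5. N2 keeps its other hydrogen and N9 keeps its vinyl group, which gives `[H]/N=N/C=C`. The alkene leaves as `CCO`.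

From the structures one would expect the oxygen to set the price of this step. The forecaster reasoned that a hydrogen would shift cheaply in a ring like this. It reasoned that the oxygen would have to travel from N9 to C7 and that the alkene would have to be polarised to accept it. The forecaster guessed a figure for the barrier from that cost. The hydrogen was expected to be the mobile partner, so the H2-N2 change should lead and the O5-N9 change should trail. The forecaster reasoned that a strongly downhill step should put the transition state roughly midway, in a central position. It concluded that all the changes should pass through a single transition state with no intermediate, in one stage.

Now to the calculation. Energies are given in electronic energy at B3LYP-D3(BJ)/def2-SVP in the gas phase, unless something else is named, and a barrier is counted from the complex of the two partners. Bond orders are Wiberg bond orders in the IAO basis.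

What I want to watch is H2 and O5, each with a bond to nitrogen to lose and a bond to carbon to gain. In the calculation, at 3% of the stretch of the path in which the bonds change the electronic energy at B3LYP-D3(BJ)/def2-SVP in the gas phase is 17.0 kcal/mol above the complex of the two partners, with C8-H2 at 2.05 Å (bond order 0.03), C7-O5 at 2.45 Å (0.03), H2-N2 at 1.02 Å (0.87), O5-N9 at 1.64 Å (0.78).

The next place to look is the top of the climb, with the same four bonds in view. Where along the path does it stand? The transition state lies at 56% of the stretch of the path in which the bonds change. At 56% of the stretch of the path in which the bonds change the electronic energy at B3LYP-D3(BJ)/def2-SVP in the gas phase is 47.7 kcal/mol above the complex of the two partners, with C8-H2 at 1.61 Å (bond order 0.24), C7-O5 at 1.96 Å (0.44), H2-N2 at 1.14 Å (0.64), O5-N9 at 2.15 Å (0.27). The point at 56% of that stretch is not the path's end: its energy stands 75.0 kcal/mol above the minimum at the product end of the path. Over the whole step the calculation has a -27.3 kcal/mol reaction energy in electronic energy between the minima at the two ends of the path at B3LYP-D3(BJ)/def2-SVP in the gas phase.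

How high is the climb for the step as a whole? The climb comes out as a barrier of 47.7 kcal/mol in electronic energy above the complex of the two partners at B3LYP-D3(BJ)/def2-SVP in the gas phase. Right beside it stands a barrier of 57.4 kcal/mol in electronic energy above the complex of the two partners at ωB97M-V/def2-TZVP//B3LYP-D3(BJ)/def2-SVP in the gas phase.

On the height of that climb, the blind forecast of 35.0 kcal/mol for the barrier in electronic energy above the complex of the two partners at B3LYP-D3(BJ)/def2-SVP in the gas phase lies 12.7 kcal/mol under the calculated value. As to where the summit stands, the blind forecast that the transition state would be central holds: judged by how far the bond changes have come, the transition state is central.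

Which bonds move in step, and which move apart? Take the two bonds of the travelling hydrogen. Along the path H2-N2 and C8-H2 change together. Then set the two bonds to nitrogen beside each other: O5-N9 reaches half of its change at 44% of the stretch of the path in which the bonds change, while H2-N2 reaches half of its change at 62% of that stretch. The blind forecast that H2-N2 would change before O5-N9 along the path does not hold: along the path H2-N2 lags behind O5-N9. The forecast that the path would run in one stage holds: along the path the bonds change in one stage.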